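`CC(C)(C)[C:7](/[CH:8]=[C:3](/C)[O:2][C:1](C)=O)=[O:6]`

One bond has to be made, O6-C1, and one has to be broken, O2-C1, in `CC(C)(C)[C:7](/[CH:8]=[C:3](/C)[O:2][C:1](C)=O)=[O:6]>>CC(C)(C)/[C:7](=[CH:8]/[C:3](C)=[O:2])[O:6][C:1](C)=O`. Both bonds belong to C1, the carbonyl carbon of the acetyl group, which leaves O2 and ends up on O6.

What does C1 keep? In the reactant C1 is bonded to O2, to the methyl carbon of the acetyl group and to that group's carbonyl oxygen. In the product C1 is bonded to O6, to the same methyl carbon and to the same carbonyl oxygen. One neighbour of C1 is exchanged, and the acetyl group stays whole.

What happens to the atoms between O2 and O6? They form an unbranched path: O6, C7, C8, C3, O2. C7-C8 rises to a double bond, and C8-C3 drops to a single bond. C3-O2 rises to a double bond, and O6-C7 drops to a single bond. O2 ends as a ketone oxygen on C3, and O6 ends as the ester oxygen on C7.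

How are the two ends of that path placed as drawn? In the reactant, C7 and O2 stand on the same side of the double bond between C8 and C3. In the product, C3 and O6 stand on the same side of the double bond between C7 and C8.

Are reactant and product the same compound? They are isomers, and they differ. The tert-butyl group remains on C7, the methyl group remains on C3 and the hydrogen remains on C8. In the reactant the ketone carbon bears the tert-butyl group; in the product the ketone carbon bears the methyl group. Both structures are neutral, and no partner enters or leaves.

How high is the saddle point between these two structures? No structure was relaxed in a solvent: each number there rests on single points at the gas-phase geometries and is set against the gas phase; energies are electronic, at B3LYP-D3(BJ)/def2-SVP, the barrier counted from the minimum at the reactant end of the path; 0.5 kcal/mol or less counts as about the same. The calculation finds a barrier of 12.1 kcal/mol in the gas phase for this transfer of C1 from O2 to O6.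

In the conductor-like model acetonitrile raises the barrier by 0.4 kcal/mol and toluene raises it by 0.2 kcal/mol: both count as about the same as in the gas phase. In SMD acetonitrile leaves the barrier unchanged to the tenth of a kcal/mol and toluene lowers it by 0.2 kcal/mol: both count as about the same as in the gas phase. The conductor-like model and SMD lie within 0.5 kcal/mol of each other in the barrier, for each solvent.

Charges are IAO charges. The labelled atoms are O6, C7, C8, C3, O2 and C1 as drawn, and the bonds that change at them are O6-C1, O2-C1, C7-C8, C3-O2, O6-C7 and C8-C3. At the transition state the labelled atoms bear 0.15 e more charge, signs aside, than at the reactant end of the path. Take 100 steps computed alike whose labelled atoms bear over 0.10 e more charge, signs aside, at the transition state: acetonitrile in the conductor-like model lowers the barrier in 64 of them, leaves it about the same in 20 and raises it in 16; this step is among the 20 with about the same barrier; in SMD acetonitrile leaves this step's barrier about the same.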